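Problem. Consider the methyl shift `C=[C:8]([N:3]=[C:2]=[CH:1]C)[CH3:9]>>C=[C:8]=[N+:3]=[C-:2][CH:1](C)[CH3:9]`. How high is the barrier above the reactant, and how do the breaking and the forming bond to the methyl carbon compare in their progress at the transition state? The RGD1 data set reports no path followed from this saddle point at a DFT level; it assigned the saddle point to this reaction with a trained classifier. The saddle point and the energies are the set's: electronic energies at B3LYP-D3/TZVP in the gas phase, each side as the set optimised it. Ours, at B3LYP-D3(BJ)/def2-SVP on the set's geometries, are the bond orders (Wiberg, IAO basis) and the IAO charges.

Solution. In the reactant `C=[C:8]([CH3:9])[N:3]=[C:2]=[CH:1]C` the methyl carbon C9 is bonded to C8, which also bears a methylene group and N3. In the product `C=[C:8]=[N+:3]=[C-:2][CH:1](C)[CH3:9]` the same methyl group is bonded to C1. Between the two drawings C9-C8 breaks and C9-C1 forms. The atoms C9, C8, N3, C2 and C1 make up a ring of five atoms at the transition state. In the product N3 carries a formal positive charge and C2 a formal negative one.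

The forecaster reasoned that the methyl carbon would have to bind two centres at once with a single orbital. It reasoned that the cumulated unit should resist the bending that the five-atom ring asks for, and that a strong bond to a trigonal carbon would have to be given up. A very high barrier was therefore expected. The forecaster pictured both partial bonds as much stretched, and it thought that the breaking bond would be the shorter of the two.

For the height, the calculation gives a barrier above the reactant that comes to 92.8 kcal/mol. On this height: the blind forecast of 62.0 kcal/mol for the barrier was 30.8 kcal/mol too low. The two sides differ by a reaction energy that comes to 35.1 kcal/mol. The way back has a reverse barrier above the product that comes to 57.8 kcal/mol.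

For the geometry, the calculation gives 2.05 Å for C9-C1 and 2.14 Å for C9-C8 at the transition state. The guess that the breaking bond would be the shorter of the two did not hold. On the forming bond: the forecast of 2.30 Å for C9-C1 was 0.25 Å too long. On the breaking bond: the forecast of 2.12 Å for C9-C8 was 0.02 Å too short, which counts as a hit. The bond orders measure how far each has come: C9-C1 has made 53% of its change in bond order, and C9-C8 has made 57% of its change in bond order.

Answer: a barrier of 92.8 kcal/mol above the reactant at B3LYP-D3/TZVP; C9-C8 and C9-C1 equally far along at the transition state.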